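Which bonds have to be made and broken in `O=c1o[cH:2][cH:7][cH:5][cH:6]1.N#C/[CH:9]=[CH:3]/Cl>>N#C[C@H:9]1[C@@H:6]2C(=O)O[C@@H:2]([CH:7]=[CH:5]2)[C@@H:3]1Cl`? Look at the labels and you find two bonds to make: C6-C9 and C2-C3. C6 is the ring carbon joined to the carbonyl carbon, and C2 is the ring carbon joined to the ring oxygen. On the other partner, C9 carries the cyano group and C3 carries the chlorine. And what has to break? No bond goes completely. C9-C3 drops to a single bond. In the ring, C6-C5 and C7-C2 drop to single bonds, and C5-C7 rises to a double bond. Now read the product: you see a new six-membered ring of carbon atoms, C2, C3, C9, C6, C5 and C7, with the carbonyl carbon and the ring oxygen left as a bridge between C6 and C2.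

As drawn, from left to right, this step is a Diels-Alder reaction of a 2-pyrone with an alkene.

Where do the structures come from? The saddle point and the minima on both sides were optimised at B3LYP-D3(BJ)/def2-SVP in the gas phase, and every other level you meet today is a single point on those same geometries. That leaves you with three open questions. How high is the barrier? How far does that number differ from level to level? And what happens to the reaction energy?

One convention for the whole case: energies are given in electronic energy at B3LYP-D3(BJ)/def2-SVP in the gas phase and a barrier is counted from the separated molecules, unless something else is named.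

Start with the barrier where the geometries were found: the calculation gives a barrier of 19.0 kcal/mol above the separated molecules, in electronic energy at B3LYP-D3(BJ)/def2-SVP in the gas phase. Change the basis set alone and you find a barrier of 18.7 kcal/mol above the separated molecules, in electronic energy at B3LYP-D3(BJ)/6-31G(d)//B3LYP-D3(BJ)/def2-SVP in the gas phase. Now take a second functional on the starting basis set, and on the same geometries you have a barrier of 16.1 kcal/mol above the separated molecules, in electronic energy at PBE0-D3(BJ)/def2-SVP//B3LYP-D3(BJ)/def2-SVP in the gas phase. Give that second functional another basis set and you have a barrier of 19.2 kcal/mol above the separated molecules, in electronic energy at PBE0-D3(BJ)/def2-TZVP//B3LYP-D3(BJ)/def2-SVP in the gas phase. What about a third functional? On the starting basis set it gives a barrier of 22.6 kcal/mol above the separated molecules, in electronic energy at ωB97X-D/def2-SVP//B3LYP-D3(BJ)/def2-SVP in the gas phase. Pair it with yet another basis set and you read off a barrier of 24.1 kcal/mol above the separated molecules, in electronic energy at ωB97X-D/6-311+G(d,p)//B3LYP-D3(BJ)/def2-SVP in the gas phase.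

Now turn to the two ends of the path, in the same order. The optimised structures give you a reaction energy that comes to -21.8 kcal/mol between the separate, relaxed molecules of the two sides, in electronic energy at B3LYP-D3(BJ)/def2-SVP in the gas phase. With the basis set changed, you have a reaction energy that comes to -22.3 kcal/mol between the separate, relaxed molecules of the two sides, in electronic energy at B3LYP-D3(BJ)/6-31G(d)//B3LYP-D3(BJ)/def2-SVP in the gas phase. The second functional gives a reaction energy that comes to -31.6 kcal/mol between the separate, relaxed molecules of the two sides, in electronic energy at PBE0-D3(BJ)/def2-SVP//B3LYP-D3(BJ)/def2-SVP in the gas phase. On its other basis set, you find a reaction energy that comes to -26.8 kcal/mol between the separate, relaxed molecules of the two sides, in electronic energy at PBE0-D3(BJ)/def2-TZVP//B3LYP-D3(BJ)/def2-SVP in the gas phase. The third functional gives a reaction energy that comes to -29.2 kcal/mol between the separate, relaxed molecules of the two sides, in electronic energy at ωB97X-D/def2-SVP//B3LYP-D3(BJ)/def2-SVP in the gas phase. On yet another basis set, the calculation comes to a reaction energy that comes to -26.6 kcal/mol between the separate, relaxed molecules of the two sides, in electronic energy at ωB97X-D/6-311+G(d,p)//B3LYP-D3(BJ)/def2-SVP in the gas phase.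

Last, set each barrier beside the one from the level of the geometries, and take the levels in the same order again. For the change of basis set, in electronic energy in the gas phase, the change from B3LYP-D3(BJ)/def2-SVP to B3LYP-D3(BJ)/6-31G(d)//B3LYP-D3(BJ)/def2-SVP moves the barrier, counted from the separated molecules, by 0.3 kcal/mol: the two values count as about the same. Turning to the second functional, in electronic energy in the gas phase, the change from B3LYP-D3(BJ)/def2-SVP to PBE0-D3(BJ)/def2-SVP//B3LYP-D3(BJ)/def2-SVP lowers the barrier, counted from the separated molecules, by 2.9 kcal/mol. With its other basis set, in electronic energy in the gas phase, the change from B3LYP-D3(BJ)/def2-SVP to PBE0-D3(BJ)/def2-TZVP//B3LYP-D3(BJ)/def2-SVP moves the barrier, counted from the separated molecules, by 0.2 kcal/mol: the two values count as about the same. For the third functional, in electronic energy in the gas phase, the change from B3LYP-D3(BJ)/def2-SVP to ωB97X-D/def2-SVP//B3LYP-D3(BJ)/def2-SVP raises the barrier, counted from the separated molecules, by 3.6 kcal/mol. And with the basis set that closes the series, in electronic energy in the gas phase, the change from B3LYP-D3(BJ)/def2-SVP to ωB97X-D/6-311+G(d,p)//B3LYP-D3(BJ)/def2-SVP raises the barrier, counted from the separated molecules, by 5.1 kcal/mol.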